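`CO[c:10]1[cH:4][cH:7][cH:6]c(=O)[o:9]1.CS[C:8]#[CH:5]>>CO[C@:10]12[CH:4]=[CH:7][C@H:6](C(=O)[O:9]1)[C:8](SC)=[CH:5]2`

`O=c1o[c:10](C(F)(F)F)[cH:4][cH:7][cH:6]1.CS[C:8]#[CH:5]>>CS[C:8]1=[CH:5][C@@:10]2(C(F)(F)F)OC(=O)[C@@H:6]1[CH:7]=[CH:4]2`

Taken from left to right as drawn, the one reaction is a Diels-Alder reaction of a 2-pyrone with an alkyne and so is the other.

Notes for later. Same in both reactions: the left-hand side holds the alkyne, with its methylthio group on C8 and hydrogen on C5, and a six-membered pyrone ring that runs C10, C4, C7, C6, the carbonyl carbon, O9. The right-hand side holds one bicyclic molecule. C10 and C6 are its bridgeheads, joined by three bridges: C4 and C7 in one, C5 and C8 in another, and O9 with the carbonyl carbon in the third. New on the right, for the methoxy member and the trifluoromethyl member alike: C6-C8 forms and C10-C5 forms. As drawn, no bond is gone. C7-C4 rises to a double bond, C4-C10 drops to a single bond, C6-C7 drops to a single bond, and C8-C5 goes from triple to double. The one changed group is the one on C10: a methoxy group in the methoxy member, a trifluoromethyl group in the trifluoromethyl member. On the left-hand side it stands on a ring carbon bonded to O9 and C4. On the right-hand side it stands on the bridgehead C10. On both sides, then, it sits directly on an atom whose bonds change, at one end of the new bond C10-C5. The other new bond, C6-C8, lies further off.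

Neither the kind of energy nor the medium changes: each number is an electronic reaction energy in the gas phase; both reaction energies are defined alike: the difference between the separate, relaxed molecules of the two sides, with the left-hand side subtracted; the structures of reactants and products were optimised once, at B3LYP-D3(BJ)/def2-SVP, and both levels use them; lower means more negative or less positive, and a lower member is named only where the two differ by more than 1.0 kcal/mol.

The reaction energies at B3LYP-D3(BJ)/def2-SVP are -34.6 kcal/mol (the methoxy member) and -42.7 kcal/mol (the trifluoromethyl member): a difference of 8.1 kcal/mol, and the trifluoromethyl member lies lower.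

At B3LYP-D3(BJ)/def2-TZVP the reaction energy of the methoxy member is -28.3 kcal/mol and that of the trifluoromethyl member -35.4 kcal/mol; the two differ by 7.1 kcal/mol, with the trifluoromethyl member the lower.

Run the trifluoromethyl member's reaction forwards and the methoxy member's backwards, on paper: the energy of that exchange is the trifluoromethyl member's reaction energy less the methoxy member's.

From B3LYP-D3(BJ)/def2-SVP to B3LYP-D3(BJ)/def2-TZVP, +6.3 kcal/mol is the shift of the methoxy member's reaction energy and +7.3 kcal/mol that of the trifluoromethyl member's; the difference was -8.1 kcal/mol and becomes -7.1 kcal/mol: a change of 1.0 kcal/mol.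

From 315 reactions of this class 533 pairs were formed and counted: the median shift of a reaction energy is 7.0 kcal/mol in size, the median change of a difference 0.5 kcal/mol; eight in ten differences change by 1.0 kcal/mol or less; of 414 pairs with a lower member at B3LYP-D3(BJ)/def2-SVP, that member is still the lower at B3LYP-D3(BJ)/def2-TZVP in 377, the other one in none, and the call is too close in 37; this pair was itself counted.

On a further pair from this class, the difference at B3LYP-D3(BJ)/def2-SVP is kept as the estimate at B3LYP-D3(BJ)/def2-TZVP, with 1.0 kcal/mol either way covering eight cases out of ten; in 377 of the 414 ranked pairs the lower member stays the same; one reaction energy alone shifts by 7.0 kcal/mol in the median, at least double the 0.5 kcal/mol of a difference; what is measured is the change of level, not the error of either level.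

Carried over unchanged, this pair's difference would be off by 1.0 kcal/mol, within the 1.0 kcal/mol allowed; at B3LYP-D3(BJ)/def2-SVP as at B3LYP-D3(BJ)/def2-TZVP, the lower reaction energy belongs to the trifluoromethyl member.

How often such an estimate holds was counted on some computed cases of the class; for further cases it may hold less often.

The reaction energies are better taken from ωB97M-V/def2-TZVP, which on the same geometries gives -37.8 kcal/mol for the methoxy member and -44.8 kcal/mol for the trifluoromethyl member.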